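Question: what barrier does this step have in two kinds of calculation, does the step go with its class, and what allowance does a next step of the class need? In the ring of `COC(=O)[c:1]1c(=O)o[cH:9][cH:2][cH:6]1`, C1 carries the methyl ester group and is bonded to the ring carbonyl carbon, while C9 carries a hydrogen and is bonded to the ring oxygen. In `CO[CH:3]=[CH2:8]`, C3 carries the methoxy group and a hydrogen, and C8 is a methylene end. The step as drawn is `COC(=O)[c:1]1c(=O)o[cH:9][cH:2][cH:6]1.CO[CH:3]=[CH2:8]>>COC(=O)[C@@:1]12C(=O)O[C@@H:9]([CH:2]=[CH:6]1)[CH2:8][C@H:3]2OC`. As drawn, from left to right, this step is a Diels-Alder reaction of a 2-pyrone with an alkene. The diene is the ring stretch from C1 to C9, with C1-C6 and C2-C9 drawn as its double bonds and C6-C2 as the single bond between them; the alkene is C3-C8. Two bonds form: C1-C3 links the ester-bearing ring carbon to the methoxy-bearing carbon, and C9-C8 links the oxygen-bearing ring carbon to the methylene end. C1-C6 drops to a single bond, C2-C9 drops to a single bond, C3-C8 drops to a single bond, and C6-C2 rises to a double bond. The new six-membered ring runs through C1, C3, C8, C9, C2 and C6, and the ring carbonyl carbon and ring oxygen span C1 and C9 as a bridge. C1 is now a saturated carbon with four carbon neighbours, and C9 a saturated carbon bearing oxygen, hydrogen and two carbons. Both barriers are electronic energies in the gas phase, counted from the separated molecules, on geometries from B3LYP-D3(BJ)/def2-SVP. The barrier of this step: 15.8 kcal/mol at M06-2X/def2-TZVP; 15.9 kcal/mol at ωB97M-V/def2-TZVP; the move, +0.1 kcal/mol. Eight of ten of the 180 steps of its class computed alike show a move between -0.3 kcal/mol and +0.4 kcal/mol, with a median of +0.1 kcal/mol: this step lies inside that span. In the median the class hardly moves, by +0.1 kcal/mol: what matters is the allowance; for a next step computed alike expect the barrier at ωB97M-V/def2-TZVP within 0.4 kcal/mol of its barrier at M06-2X/def2-TZVP plus the class's median: eight of ten or more of the counted steps lay inside. If nothing is added, this step's barrier at M06-2X/def2-TZVP is 0.1 kcal/mol off the one at ωB97M-V/def2-TZVP; once the median is added the distance is 0.0 kcal/mol (the sum: 15.9 kcal/mol): within the allowance. The 180 steps counted include this step.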